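In `C/[N:9]=[C:7](\c1ccoc1)[O:8][C:1](C)=O>>C[N:9]([C:7](c1ccoc1)=[O:8])[C:1](C)=O`, the bond N9-C1 has to be made and the bond O8-C1 has to be broken. As drawn, from left to right, this step is a Mumm rearrangement. In the reactant, C7 has three neighbours: N9 through a double bond, O8 through a single bond, and a carbon of a furan ring. That ring has five atoms, one of them oxygen, and the carbon bearing C7 has no bond to the ring oxygen. N9 carries a methyl group and has no bond to C1. O8 bridges C7 and C1, and C1 is the carbonyl carbon of an acetyl group, bound to its carbonyl oxygen and to a methyl group. The product is an imide, in which N9 is bound to three carbons: the methyl carbon, C7 and C1. In the step, C1 passes from O8 to N9. The bond C7-O8 rises to a double bond, which makes O8 a carbonyl oxygen on C7. The bond C7-N9 drops to a single bond. In the product, C7 and C1 are the two carbonyl carbons on N9, C7 bearing the furan ring and C1 bearing the methyl group of the acetyl unit. A reaction energy is the difference between the reactant and the product, each at its lowest located minimum; all energies are electronic energies in the gas phase; the geometries come from B3LYP-D3(BJ)/def2-SVP and stay the same at both levels. The reaction energy of this step is -18.5 kcal/mol at B3LYP-D3(BJ)/def2-SVP, -16.0 kcal/mol at ωB97M-V/def2-TZVP; the shift is +2.5 kcal/mol. For this class (147 counted steps), the same change of level shifts the reaction energy by +2.3 kcal/mol in the median, by +1.5 kcal/mol to +3.1 kcal/mol in eight of ten; among those counted, this step lies inside that span. For a further step of this class, add 2.3 kcal/mol to its reaction energy at B3LYP-D3(BJ)/def2-SVP to estimate the one at ωB97M-V/def2-TZVP; the margin is 0.8 kcal/mol, that span's farthest reach from its median; that margin is on the change of level alone. For this step the rule yields -18.5 kcal/mol plus 2.3 kcal/mol, that is -16.2 kcal/mol; at ωB97M-V/def2-TZVP the calculation gives -16.0 kcal/mol; 0.2 kcal/mol apart, inside the margin.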